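The groups on and next to the reacting atoms can be read from the step as drawn: `C[C:4]#[N+:1][S-:5].C[C:2](C)=[CH:3]c1ccco1>>C[C:4]1=[N:1][S:5][C@@H:3](c2ccco2)[C:2]1(C)C`. The step drawn here, read from left to right, is a 1,3-dipolar cycloaddition of a nitrile sulfide to an alkene. In the nitrile sulfide, a methyl group stands on C4, which is triply bonded to N1; N1 carries a formal positive charge and the terminal S5 a formal negative charge. In the alkene, C2 bears two methyl groups and no hydrogen, while its double-bond partner C3 bears one hydrogen and a furan ring, attached through the ring carbon next to the ring oxygen. Two bonds form: C4-C2 joins the methyl-bearing carbon of the nitrile sulfide to the dimethyl-substituted alkene carbon, and S5-C3 joins the sulfur to the furan-bearing carbon. C2-C3 drops to a single bond. C4-N1 is drawn triple on the left and double on the right, and the product carries neither formal charge. The product's ring holds five atoms, in the order C4, N1, S5, C3, C2. There, C2 is bonded to four carbons, and C3 is a stereocentre, drawn as one enantiomer. Every barrier here is an electronic energy at B3LYP-D3(BJ)/def2-SVP; the structures are the gas-phase ones throughout, and a solvent model is laid on them in single-point calculations; every barrier is taken from the separated molecules. For this step the calculation gives a barrier of 8.4 kcal/mol in the gas phase and of 11.7 kcal/mol in a conductor-like polarizable continuum model of acetonitrile, a shift of +3.3 kcal/mol with the change of medium. In the class as counted, 570 steps, this change of medium moves the barrier by +2.6 kcal/mol in the median; +1.7 kcal/mol to +4.4 kcal/mol covers eight of ten steps; this step, itself counted, lies within that span. With a further step of the class in view, add 2.6 kcal/mol to its barrier in the gas phase to estimate the one in the conductor-like model of acetonitrile; the margin on that is 1.8 kcal/mol (so far does the span reach from its median); the margin takes up the spread of the shift: how near a continuum model comes to a real solvent is another matter; with 1.8 kcal/mol of margin on 2.6 kcal/mol, eight cases of ten share the sign of the shift, while its size runs from +1.7 kcal/mol to +4.4 kcal/mol. On the present step 8.4 kcal/mol plus 2.6 kcal/mol comes out at 11.0 kcal/mol; in the conductor-like model of acetonitrile the calculation finds 11.7 kcal/mol; the two lie 0.7 kcal/mol apart, inside the margin; without the 2.6 kcal/mol of the rule the gap is 3.3 kcal/mol.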